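Look at the drawn reactant, `C[C@H]1N[C@H]1[C@@H:6]1[O:2][CH2:9]1`, and ask what sits on the reacting atoms. C6 and C9 are the two carbons of a three-membered ring that O2 completes. C6 carries H6 and, as its other substituent, a second three-membered ring containing nitrogen and bearing a methyl group. C9 is a plain methylene end.

Now compare with the product, `C[C@H]1N[C@H]1[C-:6]=[O+:2][CH3:9]`. What has to happen? C6-C9 breaks, which opens the oxygen ring. C6-H6 breaks, and C9-H6 forms. C9 thereby becomes a methyl group on O2, while C6 keeps only two neighbours and is drawn with a negative formal charge beside a positive O2. The reacting atoms C6, H6 and C9 make a ring of three atoms at the saddle point.

What would you expect from the structures alone? A forecaster read the product as a divalent carbon supported only by the lone pair of the neighbouring oxygen, and reasoned that the backward reaction should cost almost nothing. The forward barrier should then be very high, roughly the energy of reaction plus a small extra. The nitrogen ring was expected to give the divalent carbon no real help. From such a costly step the forecaster expected a product-like saddle point: the hydrogen already largely bound to its new carbon, its old bond stretched, and the forming bond further along than the breaking one.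

So where is the hydrogen? The geometry at B3LYP-D3(BJ)/def2-SVP in the gas phase has C9-H6 at 1.26 Å and C6-H6 at 1.40 Å and C6-C9 at 1.85 Å at the transition state. For the new bond, the forecast of 1.22 Å for C9-H6 came out 0.04 Å too short, which counts as a hit. For the old one, the forecast of 1.50 Å for C6-H6 came out 0.10 Å too long, which counts as a hit.

How far has each bond come? By bond order, C9-H6 has come 54% of the way from its reactant to its product Wiberg bond order, and C6-H6 has come 59% of the way from its reactant to its product Wiberg bond order. On the comparison of the two, the blind forecast that C9-H6 would be further along than C6-H6 at the transition state does not hold: at the transition state C6-H6 and C9-H6 are about equally far along. As for the ring bond, C6-C9 has come 54% of the way from its reactant to its product Wiberg bond order at the transition state. On the position of the saddle point, the transition state is central.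

And which atoms move as the system crosses the top? The saddle point has a single imaginary frequency of 922i cm-1; within it C6-H6 makes up 59% of the motion in the imaginary mode, and C9-H6 makes up 38% of the motion in the imaginary mode.

Only now the energy. This level of theory gives a barrier of 76.4 kcal/mol in electronic energy above the minimum at the reactant end of the path at B3LYP/def2-SVP//B3LYP-D3(BJ)/def2-SVP in the gas phase, and the step ends at a reaction energy of 34.5 kcal/mol in electronic energy between the minima at the two ends of the path at B3LYP/def2-SVP//B3LYP-D3(BJ)/def2-SVP in the gas phase. At this level the barrier lies well above the reaction energy, so the backward reaction costs far more than the forecaster's guess of almost nothing. On the height, the blind forecast of 85.0 kcal/mol for the barrier in electronic energy above the minimum at the reactant end of the path at B3LYP/def2-SVP//B3LYP-D3(BJ)/def2-SVP in the gas phase came out 8.6 kcal/mol too high.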